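`CC[C:4](C)=[N+:1]=[N-:9].C[C:7]#[C:6]C=O`

Two bonds have to be made in this step, C4-C6 and N9-C7, and the reaction as drawn is `CC[C:4](C)=[N+:1]=[N-:9].C[C:7]#[C:6]C=O>>CC[C@:4]1(C)[N:1]=[N:9][C:7](C)=[C:6]1C=O`. C6-C7 is drawn as a triple bond on the left and as a double bond on the right, and C4-N1 drops to a single bond. Every atom of the two reactants stays in the product.

On the left stands `CC[C:4](C)=[N+:1]=[N-:9]`. Its C4 carries a methyl group and an ethyl group and is double-bonded to N1, which bears a formal plus charge, while the end atom N9 bears a formal minus charge. Beside it stands `C[C:7]#[C:6]C=O`, whose C7 carries a methyl group and whose C6 carries the aldehyde group. On the right stands `CC[C@:4]1(C)[N:1]=[N:9][C:7](C)=[C:6]1C=O`. Its ring has five atoms: C4, N1, N9, C7 and C6. The formal charges are gone. C4 is now a stereocentre with four single bonds, to the methyl group, the ethyl group, N1 and C6, and the aldehyde group still sits on C6.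

As drawn, from left to right, this step is a 1,3-dipolar cycloaddition of a diazo compound to an alkyne.

Three things are open. Where on the path does the transition state lie? How high is it? And do C4-C6 and N9-C7 change together, or one after the other?

Two conventions come in here. Unless something else is named, an energy here is an electronic energy at B3LYP-D3(BJ)/def2-SVP in the gas phase, and a barrier is counted from the complex of the two partners. Also, the bond orders are of Wiberg's kind, in the IAO basis.

The two gaps to watch lie between C4 and C6 and between N9 and C7. At 1% of the stretch of the path in which the bonds change the electronic energy at B3LYP-D3(BJ)/def2-SVP in the gas phase is 6.4 kcal/mol above the complex of the two partners, with C4-C6 at 2.70 Å (bond order 0.06), N9-C7 at 2.70 Å (0.05).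

Where, then, is the transition state? The transition state comes at 33% of the stretch of the path in which the bonds change. Judged by how far the bond changes have come, the transition state is early.

How high does it stand? This saddle point has a 12.1 kcal/mol barrier in electronic energy above the complex of the two partners at B3LYP-D3(BJ)/def2-SVP in the gas phase. Alongside it stands a 13.1 kcal/mol barrier in electronic energy above the complex of the two partners at ωB97M-V/def2-TZVP//B3LYP-D3(BJ)/def2-SVP in the gas phase.

That leaves the question of the two new bonds. Does one of them change in a stage of its own? Along the path the bonds change in one stage. Taking each bond in turn, C4-C6 is half changed at 49% of the stretch of the path in which the bonds change, and N9-C7 is half changed at 58% of that stretch.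

Past the saddle point, the same two gaps are the thing to look at once again, each with its bond order. At 51% of the stretch of the path in which the bonds change the electronic energy at B3LYP-D3(BJ)/def2-SVP in the gas phase is 7.0 kcal/mol above the complex of the two partners, with C4-C6 at 2.07 Å (bond order 0.52), N9-C7 at 2.16 Å (0.44).

The point at 51% of that stretch is not the path's end: its energy stands 59.3 kcal/mol above the minimum at the product end of the path. The calculation finds a reaction energy of -52.3 kcal/mol in electronic energy between the minima at the two ends of the path at B3LYP-D3(BJ)/def2-SVP in the gas phase.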